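`[Pd:6]([Br:5])([C@@H:3](C(OC)=O)[CH2:4]c1sc(/C=C2\Cc3ccccc3C2=O)cc1)<-[P:1](C(C)(C)C)(C(C)(C)C)C(C)(C)C`

A: The thiophene ring with its indanone arm and the methyl ester on C3 stay as they are across `[Pd:6]([Br:5])([C@@H:3](C(OC)=O)[CH2:4]c1sc(/C=C2\Cc3ccccc3C2=O)cc1)<-[P:1](C(C)(C)C)(C(C)(C)C)C(C)(C)C>>[PdH:6]<-1(<-[CH:4](=[CH:3]1C(OC)=O)c1ccc(s1)/C=C1/C(=O)c2c(cccc2)C1)(<-[P:1](C(C)(C)C)(C(C)(C)C)C(C)(C)C)[Br:5]`.

B: What happens here is a beta-hydride elimination at palladium.

A: An arrow marks a ligand atom that lends electrons to the metal, and neighbouring carbons with arrows are held side-on as one unit.

B: The source of the geometries and energies is a neural network potential named OrbMol v2.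

A: Start at the metal, then. In the starting complex Pd6 carries tri-tert-butylphosphine and bromide.

B: On the carbon side, C3 carries the ester, and C4 carries H4 and the thiophene ring. The sulfur of that ring sits between the carbon joined to C4 and the carbon that bears the indanone arm. In the drawing, the ester, the ketone and the sulfur stay off Pd6 at both ends of the step.

A: And which atoms move? In the drawing Pd6-H4 forms while C4-H4 breaks; C4 joins Pd6 as part of the bound alkene.

B: Where does H4 sit at the start? At the start H4 and C4 are held by Pd6 in an agostic contact that is not drawn.

A: What stands opposite what around the metal? On Pd6, C3 lies opposite P1 at the start and the former H4 opposite Br5 at the end, and no rearranged form was computed.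

B: How do the ester and the thiophene ring stand at the end? At the end the two groups on the bound alkene stand on opposite sides of the double bond.

A: Now the shape, beginning with the bonds around H4 and C4. In the reactant form C4-H4 is 1.21 Å, at the transition state 1.64 Å, and Pd6-C4 runs from 2.28 Å in the reactant form to 2.23 Å at the saddle point.

B: Pd6-H4 runs from 1.54 Å at the transition state to 1.51 Å in the product form.

A: What happens along the carbon chain? At the transition state Pd6-C3 reads 2.15 Å; it is 2.04 Å in the reactant form and 2.30 Å in the product form. C3-C4 measures 1.41 Å at the saddle, against 1.48 Å in the reactant form and 1.37 Å in the product form.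

B: And the two ligands on Pd6? In the reactant form Pd6-P1 is 2.40 Å, at the transition state 2.34 Å, in the product form 2.30 Å. Pd6-Br5 runs from 2.45 Å in the reactant form to 2.50 Å in the transition state and to 2.55 Å in the product form.

A: What stands behind the energies? OrbMol v2 aims to copy ωB97M-V/def2-TZVPD, and a small network trained at this level on like steps corrected the electronic energies.

B: And what is the reference for them?

A: Gas-phase electronic energy is meant, measured from the starting form, unless said otherwise.

B: The step has a 2.5 kcal/mol barrier in electronic energy.

A: The barrier belongs to a single initial conformer.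

B: What does the free energy give? It gives a free energy barrier of 1.3 kcal/mol at 298 K and one atmosphere (low modes after Grimme).

A: Thermal terms come from the uncorrected potential.

B: Where does the product form lie? The second minimum sits 1.0 kcal/mol below the first in electronic energy. In free energy at 298 K, end minus start is -1.2 kcal/mol.

A: Electronic energies hold no zero-point energy, and a hydrogen moves in this step.

B: How do the barriers stand against the method? One barrier of the step, forward or back, lies near the method's error.

A: Just this one step of the cycle was calculated.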